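`Fc1cccc([C@H:7]2[CH2:6][CH:2]=[N:4]2)c1`

A phenyl ring sits on C7, with fluorine two ring positions away from the carbon that holds C7. C7 also carries one hydrogen, and its neighbours in the small ring are C6, a methylene carbon, and N4. N4 is doubly bonded to C2, and C2 carries one hydrogen and is joined to C6. The small ring in the reactant has four atoms. The reaction as drawn is `Fc1cccc([C@H:7]2[CH2:6][CH:2]=[N:4]2)c1>>Fc1cccc(/[CH:7]=[N:4]/[CH:2]=[CH2:6])c1`. As drawn, from left to right, this step is a four-electron ring opening of a 1-azetine.

Reading one side against the other, C6-C7 breaks, C6-C2 rises to a double bond, N4-C7 rises to a double bond, and C2-N4 drops to a single bond. On the right-hand side the four former ring atoms form an open chain in the order C7, N4, C2, C6. N4 then carries a vinyl group made of C2 and C6, and the fluorinated ring stays on C7. No hydrogen moves: C7 and C2 hold one each on both sides, and C6 goes from two to two. Of the four bonds on the list, C6-C7 is the one that goes; the other three stay as bonds and change their order. That makes C6-C7 the bond to watch along the path.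

The bond orders are of Wiberg's kind, in the IAO basis and the charges are IAO charges. In how many stages do these four bond changes come? Along the path the bonds change in one stage.

What follows is electronic energy at B3LYP-D3(BJ)/def2-SVP in the gas phase wherever nothing else is named, with each barrier counted from the minimum at the reactant end of the path. Start with the length of C6-C7 near the beginning of the stretch. 4% into the stretch of the path in which the bonds change, the electronic energy at B3LYP-D3(BJ)/def2-SVP in the gas phase stands at 11.0 kcal/mol above the minimum at the reactant end of the path; C6-C7 is 1.76 Å long (bond order 0.91).

Where on the path does the transition state lie? The transition state lies at 40% of the stretch of the path in which the bonds change. And how does that position read against the bond changes? Judged by how far the bond changes have come, the transition state is central. How high does the transition state stand? The climb comes out as a 26.2 kcal/mol barrier in electronic energy above the minimum at the reactant end of the path at B3LYP-D3(BJ)/def2-SVP in the gas phase, set beside a 30.2 kcal/mol barrier in electronic energy above the minimum at the reactant end of the path at ωB97M-V/def2-TZVP//B3LYP-D3(BJ)/def2-SVP in the gas phase.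

And C6-C7, at what point of the stretch is it midway through its change? C6-C7 reaches half of its change at 44% of the stretch of the path in which the bonds change. Back to C6-C7 and its length once more. 49% into the stretch of the path in which the bonds change, the electronic energy at B3LYP-D3(BJ)/def2-SVP in the gas phase stands at 25.0 kcal/mol above the minimum at the reactant end of the path; C6-C7 is 2.16 Å long (bond order 0.45). At 49% of that stretch the path is not yet at its end: the energy there lies 38.1 kcal/mol above the minimum at the product end of the path. The calculation gives a reaction energy of -13.1 kcal/mol in electronic energy between the minima at the two ends of the path at B3LYP-D3(BJ)/def2-SVP in the gas phase.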